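`[H][H].[H]/[N:5]=[CH:4]/[C:1]#[C:2]O`

Question: what does exchanging the hydroxy group on C2 for an amino group do to the barrier for adding dihydrogen across a conjugated imine and alkyne?

Begin with the structures. The hydroxy member is `[H][H].[H]/[N:5]=[CH:4]/[C:1]#[C:2]O>>O[CH:2]=[C:1]=[CH:4][NH2:5]`, and the amino member is `[H][H].[H]/[N:5]=[CH:4]/[C:1]#[C:2]N>>N[CH:2]=[C:1]=[CH:4][NH2:5]`. In each, the varied group sits directly on C2, an atom that receives a new bond. C2-Ha forms, N5-Hb forms, and Hb-Ha breaks. The reacting atoms form a ring of six atoms at the transition state. The other terminus, N5, is separated from the varied group by C2, C1 and C4.

From the structures the forecaster reasoned that N5 would act as the base toward Hb and that C2 would accept Ha as a hydride. It reasoned that lone-pair donation from either group would pass through C1 and C4 onto N5 and should ease the transfer of Hb. The forecaster thought that the same donation would make C2 a poorer acceptor and would stabilise the reactant. It expected the basicity of N5 to outweigh this penalty. The forecaster judged nitrogen the stronger donor and expected the amino member to have the lower barrier by a narrow margin.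

A word on conventions: unless something else is named, an energy here is an electronic energy at ωB97M-V/def2-TZVP on geometries from B3LYP-D3(BJ)/def2-SVP in the gas phase, and a barrier is counted from the complex of the two partners. On the order of the two barriers, the blind forecast that the amino member would have the lower barrier does not hold: the barrier in electronic energy above the complex of the two partners at ωB97M-V/def2-TZVP//B3LYP-D3(BJ)/def2-SVP in the gas phase for the amino member, 40.7 kcal/mol, is higher than that for the hydroxy member, 37.9 kcal/mol. In the calculation, the barrier in electronic energy above the complex of the two partners at ωB97M-V/def2-TZVP//B3LYP-D3(BJ)/def2-SVP in the gas phase of the hydroxy member lies 2.8 kcal/mol below that of the amino member. The blind forecast of 1.5 kcal/mol for the gap by which the amino member would lie below the other, both barriers taken in electronic energy above the complex of the two partners at ωB97M-V/def2-TZVP//B3LYP-D3(BJ)/def2-SVP in the gas phase, came out 4.3 kcal/mol too large.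

Now the two transition states. For charges and bond orders, the charges are IAO charges and the bond orders are of Wiberg's kind, in the IAO basis, at B3LYP-D3(BJ)/def2-SVP. The group stands on C2. The atom to ask about next is C2 itself, where the charge on C2 at the transition state of the hydroxy member, 0.20 e, is more positive than that at the transition state of the amino member, 0.11 e. For its incoming partner, the charge on Ha at the transition state of the amino member, -0.10 e, is more negative than that at the transition state of the hydroxy member, -0.07 e. Several further quantities can be taken at once: the two members are about the same in the C2-Ha distance, the Hb-Ha distance, the charge on Hb and the charge on N5, all at the transition state. As for the position along the path, the transition state is early in both members. Within the hydroxy member, N5-Hb and C2-Ha are about equally far along at the transition state of the hydroxy member. At the nitrogen terminus, N5-Hb at the transition state of the hydroxy member, 1.50 Å, is longer than that bond at the transition state of the amino member, 1.44 Å. Where the step ends is the next item: the reaction energy in electronic energy between the minima at the two ends of the path at ωB97M-V/def2-TZVP//B3LYP-D3(BJ)/def2-SVP in the gas phase for the amino member, -35.0 kcal/mol, is higher than that for the hydroxy member, -42.5 kcal/mol.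

Which N5-Hb distance at the transition state goes with which barrier?

In this pair the lower barrier in electronic energy above the complex of the two partners at ωB97M-V/def2-TZVP//B3LYP-D3(BJ)/def2-SVP in the gas phase goes with the longer N5-Hb distance at the transition state.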